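What has to be known first is what stands at the reactant end of the path. The step as drawn is `CCC/[N:9]=[C:6](\C)[N:8]=[N+:4]=[N-:3]>>CCC[n:9]1[c:6](C)[n:8][n:4][n:3]1`. At that end there is no ring. N9 carries the propyl chain and a double bond to C6; C6 carries the methyl group and a single bond to N8; N8 opens the azide group, a chain of N8, N4 and N3 with a positive formal charge on N4 and a negative one on N3. As drawn, from left to right, this step is an azide-tetrazole ring closure.

The product side needs the same careful reading. The drawn product holds a five-membered ring of four nitrogen atoms and one carbon atom. The propyl chain stays on N9 and the methyl group stays on C6. The new bond in the drawing is N9-N3, and it closes the ring.

Two drawn structures tell what is bonded to what, and a careful reader asks nothing beyond that of them. Everything that concerns the way between them remains open. How high is the barrier? Where on the path does the transition state lie? At what point does N9-N3 stand midway through its change? Is there an intermediate on the way, or one passage from end to end? And how do the two minima stand relative to each other? Each of these needs a finding from the calculation, and each has to be taken in turn.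

Two conventions come before any number. Energies are given in electronic energy at B3LYP-D3(BJ)/def2-SVP in the gas phase, unless something else is named, and a barrier is counted from the minimum at the reactant end of the path. Bond orders are Wiberg bond orders in the IAO basis and charges are IAO charges.

Start with the distance between N9 and N3, the atoms that the new bond must join. In the calculation, 1% into the stretch of the path in which the bonds change, the electronic energy at B3LYP-D3(BJ)/def2-SVP in the gas phase stands at 10.1 kcal/mol above the minimum at the reactant end of the path; N9-N3 is 2.52 Å long (bond order 0.12).

What does the top of the climb cost? The calculation finds a barrier in electronic energy above the minimum at the reactant end of the path at B3LYP-D3(BJ)/def2-SVP in the gas phase that comes to 13.3 kcal/mol. Beside it stands a barrier in electronic energy above the minimum at the reactant end of the path at ωB97M-V/def2-TZVP//B3LYP-D3(BJ)/def2-SVP in the gas phase that comes to 13.7 kcal/mol.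

A height is one thing, a place on the path another. Where does the summit stand? The transition state lies at 31% of the stretch of the path in which the bonds change, and judged by how far the bond changes have come, the transition state is early.

The new bond has its own measure of progress, and that measure needs its own number. N9-N3 reaches half of its change at 58% of the stretch of the path in which the bonds change.

Can the path still hide a stop, an intermediate with a minimum of its own? The path runs in one stage.

Then the same gap again, past the summit, near the close of the stretch. Along the computed path, 96% into the stretch of the path in which the bonds change, the electronic energy at B3LYP-D3(BJ)/def2-SVP in the gas phase stands at 10.2 kcal/mol below the minimum at the reactant end of the path; N9-N3 is 1.46 Å long (bond order 1.10).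

The point at 96% of that stretch is not the path's end: its energy stands 7.5 kcal/mol above the minimum at the product end of the path. The path as a whole carries a reaction energy of -17.7 kcal/mol in electronic energy between the minima at the two ends of the path at B3LYP-D3(BJ)/def2-SVP in the gas phase.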